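`CC(C)[C:2]1=[CH:6][C@H:8](C)[S:9](=O)(=O)[CH2:5]1`

An isopropyl group sits on C2 and a methyl group on C8, the stereocentre of the ring, in the reaction as drawn: `CC(C)[C:2]1=[CH:6][C@H:8](C)[S:9](=O)(=O)[CH2:5]1>>CC(C)[C:2](/[CH:6]=[CH:8]/C)=[CH2:5].O=[S:9]=O`. As drawn, from left to right, this step is a cheletropic loss of sulfur dioxide from a 3-sulfolene to a diene.

The reactant `CC(C)[C:2]1=[CH:6][C@H:8](C)[S:9](=O)(=O)[CH2:5]1` is a cyclic sulfone with a five-membered ring made up of C2, C6, C8, S9 and C5. S9 carries two oxo oxygens and is bonded to two ring carbons: C8, which bears one hydrogen beside its methyl group, and C5, a methylene carbon. C6 bears one hydrogen and is double-bonded to C2. Two molecules stand on the product side. One is the open-chain diene `[CH2:5]=[C:2](/[CH:6]=[CH:8]/C)C(C)C`, in which C5 is a methylene end and C8 bears one hydrogen and the methyl group. The other is sulfur dioxide `O=[S:9]=O`, which consists of S9 and its two oxygens. C8-S9 and C5-S9 break. C2-C5 rises to a double bond, C8-C6 rises to a double bond, and C6-C2 drops to a single bond. No bond on the product side joins a pair of atoms that was unbonded in the reactant. The new C8-C6 double bond is drawn with the methyl group and C2 trans across it, and the stereocentre at C8 is gone.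

The two levels differ in how the energy is computed, not in the structures: the geometries are those of B3LYP-D3(BJ)/def2-SVP; all energies are electronic energies in the gas phase; by reaction energy is meant the difference between the separate, relaxed molecules of the two sides. For this step the calculation gives a reaction energy of 3.1 kcal/mol at B3LYP/def2-SVP and of 10.7 kcal/mol at B3LYP-D3(BJ)/def2-SVP: a shift of +7.6 kcal/mol. Within the class, over 493 counted steps, the shift has a median of +7.6 kcal/mol, eight of ten from +6.3 kcal/mol to +10.1 kcal/mol; this step, one of those counted, lies inside that span. Given a further step of the class, the reaction energy at B3LYP-D3(BJ)/def2-SVP is estimated as the one at B3LYP/def2-SVP plus 7.6 kcal/mol, with a margin of 2.5 kcal/mol, as far as that span reaches from the median; what the margin covers is the shift's spread among the counted steps, not the error of either level. On this step 3.1 kcal/mol plus 7.6 kcal/mol gives 10.7 kcal/mol, which is the value computed at B3LYP-D3(BJ)/def2-SVP to the tenth. B3LYP-D3(BJ)/def2-SVP puts this step's reaction energy too low: on the same geometries ωB97M-V/def2-TZVP gives +19.5 kcal/mol.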